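`COC(=O)C[C:2](=[CH2:4])[CH2:7][S:8][C:6]#[N:1]`

At the transition state the reacting atoms form a ring of six atoms: going round, N1, C6, S8, C7, C2 and C4. The reaction as drawn is `COC(=O)C[C:2](=[CH2:4])[CH2:7][S:8][C:6]#[N:1]>>COC(=O)C[C:2]([CH2:4][N:1]=[C:6]=[S:8])=[CH2:7]`. As drawn, from left to right, this step is a [3,3]-sigmatropic rearrangement of an allylic cyanate or thiocyanate to an isocyanate or isothiocyanate.

Take the left-hand structure atom by atom. C2 carries three things: a double bond to the terminal methylene C4, a single bond to the methylene C7, and a short arm that ends in the methyl ester. C7 holds S8, and S8 holds the cyano carbon C6, which is triple-bonded to N1. The ester arm stands outside the ring, and no bond in it changes as drawn. On the right-hand side, C4 holds N1, N1 is double-bonded to C6, C6 is double-bonded to S8, and C7 is the terminal methylene, double-bonded to C2.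

One bond forms and one breaks: N1-C4 forms, S8-C7 breaks. Bonds in the ring get redrawn as well. C6-S8 rises to a double bond, and C7-C2 rises to a double bond. C2-C4 drops to a single bond, and N1-C6 goes from triple to double. The nitrogen end of the cyano group ends up on the other end of the alkene, and S8 is left bonded to C6 alone.

Unless something else is named, an energy here is an electronic energy at B3LYP-D3(BJ)/def2-SVP in the gas phase, and a barrier is counted from the minimum at the reactant end of the path. By bond order is meant the Wiberg bond order in the IAO basis. The two bonds to watch are N1-C4 and S8-C7. Once 1% of the stretch of the path in which the bonds change lies behind, the electronic energy at B3LYP-D3(BJ)/def2-SVP in the gas phase has come to 6.5 kcal/mol above the minimum at the reactant end of the path; N1-C4 measures 2.78 Å (bond order 0.02), S8-C7 measures 1.97 Å (0.85).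

Where on the way does the transition state lie? The transition state is reached at 46% of the stretch of the path in which the bonds change. How high is it? The climb comes out as an 18.9 kcal/mol barrier in electronic energy above the minimum at the reactant end of the path at B3LYP-D3(BJ)/def2-SVP in the gas phase. Beside it stands a 27.5 kcal/mol barrier in electronic energy above the minimum at the reactant end of the path at ωB97M-V/def2-TZVP//B3LYP-D3(BJ)/def2-SVP in the gas phase.

How far have the two bonds moved at that top? The two forming and breaking bonds have made 48% of their change in bond order at the transition state, on average: by that measure (under 40% early, over 60% late) it is central; where it lies on the way, in per cent of the stretch, is another measure. Which of the two, S8-C7 or N1-C4, has come further there? At the transition state, S8-C7 is further along than N1-C4. Do they change together, or one after the other? Along the path N1-C4 lags behind S8-C7. S8-C7 has made half of its change by 35% of the stretch of the path in which the bonds change, and N1-C4 has made half of its change by 57% of that stretch.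

C4 and N1 are the atoms to look at once more, along with S8 and C7. Once 100% of the stretch of the path in which the bonds change lies behind, the electronic energy at B3LYP-D3(BJ)/def2-SVP in the gas phase has come to 1.2 kcal/mol below the minimum at the reactant end of the path; N1-C4 measures 1.50 Å (bond order 0.91), S8-C7 measures 3.20 Å (0.02). At 100% of that stretch the path is not yet at its end: the energy there lies 9.5 kcal/mol above the minimum at the product end of the path. For the step, the calculation gives a -10.7 kcal/mol reaction energy in electronic energy between the minima at the two ends of the path at B3LYP-D3(BJ)/def2-SVP in the gas phase. This step's reaction energy is better taken from ωB97M-V/def2-TZVP, which on the same geometries gives -2.6 kcal/mol.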